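Start where nothing has yet happened, at the reactant `C[C:9](C[C@@H:1](N)[CH:5]=O)=[O:3]`. What is bonded to what? C9 is a ketone carbon, double-bonded to O3 and carrying a methyl group. A methylene group links C9 to C1. C1 bears the amino group and the aldehyde carbon C5. The product is `C[C:9]1([O:3][CH:5]=O)C[CH:1]1N`. There C9 and C1 are joined directly, so with the methylene carbon they close a three-membered ring. O3 now sits between C9 and C5, and the aldehyde group has become a formate ester on the ring.

Which bonds have to change for that? C1-C9 forms. C5-O3 forms. C1-C5 breaks. C9-O3 drops to a single bond. In effect the formyl group leaves C1 and lands on O3, while C1 takes hold of C9. The reacting atoms C1, C5, O3 and C9 form a ring of four atoms at the transition state.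

A sceptic wants several things settled. How high is the path at its top? Where on the path does the top lie? Does the path run in a single stage? And at the top, which of the two new bonds has come further?

Two conventions are needed to read any answer. On energies: unless something else is named, an energy here is an electronic energy at B3LYP-D3(BJ)/def2-SVP in the gas phase, and a barrier is counted from the minimum at the reactant end of the path. On bonds: bond orders are Wiberg bond orders in the IAO basis.

What has to be known at the reactant end of the stretch is where the formyl carbon stands relative to O3 and how C1 holds it. The calculation finds that at 1% of the stretch of the path in which the bonds change the electronic energy at B3LYP-D3(BJ)/def2-SVP in the gas phase is 21.7 kcal/mol above the minimum at the reactant end of the path, with C1-C9 at 2.32 Å (bond order 0.02), C5-O3 at 2.13 Å (0.10), C1-C5 at 1.66 Å (0.88).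

Next comes the top itself. As for its place, the transition state lies at 50% of the stretch of the path in which the bonds change. Judged by how far the bond changes have come, the transition state is central. On the two new bonds, at the transition state, C1-C9 is less advanced than C5-O3. The markers for each bond can be set beside this. C5-O3 reaches half of its change at 43% of the stretch of the path in which the bonds change, and C1-C5 reaches half of its change at 45% of that stretch. For the ring-closing bond, C1-C9 reaches half of its change at 58% of that stretch.

Beyond the top, the thing to look at is the distance from C1 to C9 and whatever still links C1 to C5. In the computed path, at 74% of the stretch of the path in which the bonds change the electronic energy at B3LYP-D3(BJ)/def2-SVP in the gas phase is 53.7 kcal/mol above the minimum at the reactant end of the path, with C1-C9 at 1.90 Å (bond order 0.66), C5-O3 at 1.40 Å (0.93), C1-C5 at 2.37 Å (0.09).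

Is there any resting place along the way? The path has a single stage.

That leaves the height. The top of this path stands for a 68.0 kcal/mol barrier in electronic energy above the minimum at the reactant end of the path at B3LYP-D3(BJ)/def2-SVP in the gas phase. Does that number depend on how the energy is evaluated? A second evaluation on the same geometries yields a 72.6 kcal/mol barrier in electronic energy above the minimum at the reactant end of the path at ωB97M-V/def2-TZVP//B3LYP-D3(BJ)/def2-SVP in the gas phase.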